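The ring in which the bonds change has five atoms, and the reaction as drawn names them: `CC[C:6](C(=O)OC)=[N+:2]=[N-:9].[CH:8]#[CH:3]>>CC[C@@:6]1(C(=O)OC)[N:2]=[N:9][CH:3]=[CH:8]1`.

As drawn, from left to right, this step is a 1,3-dipolar cycloaddition of a diazo compound to an alkyne.

In the diazo compound, C6 bears an ethyl group and the ester group and is joined to N2, and N2 is joined to the terminal N9. C8 and C3 are the two carbons of acetylene. Two bonds form, C6-C8 and N9-C3, and the ring closes through them. C6-N2 drops to a single bond. C8-C3 is a triple bond in `C#C` and a double bond in `CC[C@:6]1(C(=O)OC)[CH:8]=[CH:3][N:9]=[N:2]1`. N2-N9 is drawn double on both sides of the arrow. Three things stay open about the saddle point between these structures. How high is it? From which starting point is that height counted? And what does the number do when the level of theory changes?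

The height comes first, and it needs a convention: what follows is electronic energy at ωB97M-V/def2-TZVP on geometries from B3LYP-D3(BJ)/def2-SVP in the gas phase wherever nothing else is named, with each barrier counted from the separated molecules. For this saddle point the calculation gives a 16.6 kcal/mol barrier in electronic energy above the separated molecules at ωB97M-V/def2-TZVP//B3LYP-D3(BJ)/def2-SVP in the gas phase.

The two molecules standing apart are one starting point. On their way to the saddle point they can also lie as a complex of the two partners, a minimum of its own at the reactant end of the path. How high is the saddle point above that minimum? That starting point carries a 20.0 kcal/mol barrier in electronic energy above the complex of the two partners at ωB97M-V/def2-TZVP//B3LYP-D3(BJ)/def2-SVP in the gas phase. The gap between the two zeros can also be asked of the level on which the geometries were optimised: how wide is it there? Counted from the complex of the two partners the barrier in electronic energy at B3LYP-D3(BJ)/def2-SVP in the gas phase is 4.3 kcal/mol higher than counted from the separated molecules. The depth of the complex is no sharp number here: in a double-zeta basis close partners borrow each other's basis functions, and that lowers both the complex and the transition state by a few kcal/mol against the separated molecules.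

What happens to the number when the geometries stay as they are and only the method for the energy is exchanged? In the calculation, the barrier in electronic energy above the separated molecules in the gas phase, always with the saddle point and the minima on both sides as optimised at B3LYP-D3(BJ)/def2-SVP, comes to 13.2 kcal/mol at B3LYP-D3(BJ)/def2-SVP, 15.1 kcal/mol at M06-2X/6-31G(d), 18.4 kcal/mol at M06-2X/def2-TZVP, 16.2 kcal/mol at ωB97X-D/def2-SVP and 16.6 kcal/mol at ωB97M-V/def2-TZVP. The comparison with the geometry's own level can be taken one method at a time. To begin, set against B3LYP-D3(BJ)/def2-SVP, M06-2X/6-31G(d)//B3LYP-D3(BJ)/def2-SVP raises the barrier, counted from the separated molecules, by 1.9 kcal/mol, both in electronic energy in the gas phase. Then, set against B3LYP-D3(BJ)/def2-SVP, M06-2X/def2-TZVP//B3LYP-D3(BJ)/def2-SVP raises the barrier, counted from the separated molecules, by 5.2 kcal/mol, both in electronic energy in the gas phase. Finally, set against B3LYP-D3(BJ)/def2-SVP, ωB97X-D/def2-SVP//B3LYP-D3(BJ)/def2-SVP raises the barrier, counted from the separated molecules, by 3.0 kcal/mol, both in electronic energy in the gas phase.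

Where does the step lead, once the ring has closed? The step has a -41.8 kcal/mol reaction energy in electronic energy between the minima at the two ends of the path at B3LYP-D3(BJ)/def2-SVP in the gas phase. The path ends with a -45.5 kcal/mol reaction energy in electronic energy between the minima at the two ends of the path at ωB97M-V/def2-TZVP//B3LYP-D3(BJ)/def2-SVP in the gas phase.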